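Exam question: for the step `CC(=O)OC[S@:4](=O)[O:2][C:5](C)(C)[C:6]#[CH:7]>>CC(=O)OC[S:4](=O)([CH:7]=[C:6]=[C:5](C)C)=[O:2]`, how high is the barrier at each level of theory on hand, with the structures optimised at B3LYP-D3(BJ)/def2-SVP?

C5 is a tertiary carbon: it bears two methyl groups, the oxygen O2 and the alkyne carbon C6. C6 is triple-bonded to C7, the terminal carbon, which carries a hydrogen. O2 links C5 to S4. Besides O2, S4 carries a second oxygen, joined by a double bond, and a methylene group bearing the acetate oxygen. In the product, S4 is bonded to C7 and to two doubly bonded oxygens, and the two methyl groups sit on C5 at the far end of the chain C7, C6, C5.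

Which bonds must change? Reading the two sides against each other, the new bond C7-S4 forms and C5-O2 breaks. C6-C5 rises to a double bond, and O2-S4 rises to a double bond. C7-C6, drawn triple on the left, is drawn double on the right.

As drawn, from left to right, this step is a [2,3] rearrangement of a propargyl sulfinate to an allenyl sulfone.

At the saddle point the reacting atoms form a ring of five atoms. That saddle point and the minima on both sides were optimised at B3LYP-D3(BJ)/def2-SVP, and every other level below is a single point on those structures. The questions are now open. How high does the saddle point lie above the reactant, where does the product lie, and how far do these numbers differ from level to level?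

Unless something else is named, barriers are counted from the reactant at its lowest located minimum and given in electronic energy, in the gas phase, at B3LYP-D3(BJ)/def2-SVP. The calculation finds a barrier of 29.2 kcal/mol above the reactant at its lowest located minimum, in electronic energy at B3LYP-D3(BJ)/def2-SVP in the gas phase. The product side comes out with a reaction energy of -2.0 kcal/mol between the reactant and the product, each at its lowest located minimum, in electronic energy at B3LYP-D3(BJ)/def2-SVP in the gas phase.

The basis set changes with the next level, B3LYP-D3(BJ)/6-31G(d). For the saddle point the answer is now a barrier of 26.3 kcal/mol above the reactant at its lowest located minimum, in electronic energy at B3LYP-D3(BJ)/6-31G(d)//B3LYP-D3(BJ)/def2-SVP in the gas phase. Beside it stands a reaction energy of -7.7 kcal/mol between the reactant and the product, each at its lowest located minimum, in electronic energy at B3LYP-D3(BJ)/6-31G(d)//B3LYP-D3(BJ)/def2-SVP in the gas phase. Set against the geometry's own level, in electronic energy in the gas phase, the change from B3LYP-D3(BJ)/def2-SVP to B3LYP-D3(BJ)/6-31G(d)//B3LYP-D3(BJ)/def2-SVP lowers the barrier, counted from the reactant at its lowest located minimum, by 2.9 kcal/mol.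

Another functional enters with PBE0-D3(BJ)/def2-SVP, which uses def2-SVP as its basis set. What does the saddle point come to here? The answer is a barrier of 29.7 kcal/mol above the reactant at its lowest located minimum, in electronic energy at PBE0-D3(BJ)/def2-SVP//B3LYP-D3(BJ)/def2-SVP in the gas phase. The product side has a reaction energy of -6.3 kcal/mol between the reactant and the product, each at its lowest located minimum, in electronic energy at PBE0-D3(BJ)/def2-SVP//B3LYP-D3(BJ)/def2-SVP in the gas phase. As for the shift, in electronic energy in the gas phase, the change from B3LYP-D3(BJ)/def2-SVP to PBE0-D3(BJ)/def2-SVP//B3LYP-D3(BJ)/def2-SVP moves the barrier, counted from the reactant at its lowest located minimum, by 0.5 kcal/mol: the two values count as about the same.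

Its partner with the other basis set is PBE0-D3(BJ)/def2-TZVP. The saddle point now stands at a barrier of 23.5 kcal/mol above the reactant at its lowest located minimum, in electronic energy at PBE0-D3(BJ)/def2-TZVP//B3LYP-D3(BJ)/def2-SVP in the gas phase. With it comes a reaction energy of -20.5 kcal/mol between the reactant and the product, each at its lowest located minimum, in electronic energy at PBE0-D3(BJ)/def2-TZVP//B3LYP-D3(BJ)/def2-SVP in the gas phase. Measured from the geometry's own level, in electronic energy in the gas phase, the change from B3LYP-D3(BJ)/def2-SVP to PBE0-D3(BJ)/def2-TZVP//B3LYP-D3(BJ)/def2-SVP lowers the barrier, counted from the reactant at its lowest located minimum, by 5.7 kcal/mol.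

The remaining level is M06-2X/def2-TZVP. Single points there yield a barrier of 31.3 kcal/mol above the reactant at its lowest located minimum, in electronic energy at M06-2X/def2-TZVP//B3LYP-D3(BJ)/def2-SVP in the gas phase. The product side shows a reaction energy of -11.5 kcal/mol between the reactant and the product, each at its lowest located minimum, in electronic energy at M06-2X/def2-TZVP//B3LYP-D3(BJ)/def2-SVP in the gas phase. The shift for this last entry is plain: in electronic energy in the gas phase, the change from B3LYP-D3(BJ)/def2-SVP to M06-2X/def2-TZVP//B3LYP-D3(BJ)/def2-SVP raises the barrier, counted from the reactant at its lowest located minimum, by 2.1 kcal/mol.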